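Which bonds have to be made and broken in `C[N+:5](C)([CH2-:1])[CH2:7][CH:4](C)C>>C[N:5](C)[CH3:1].C[C:4](C)=[CH2:7]`? As drawn, from left to right, this step is an alpha',beta elimination of a free ammonium ylide over five centres, the ylide carbon taking the beta hydrogen, giving an alkene and a tertiary amine. You make one bond, H4-C1, and you break two, H4-C4 and C7-N5. What is the reactant? It is the ylide `[CH2-:1][N+:5](C)(C)[CH2:7][CH:4](C)C`: C1 is a methylene carbon with a formal negative charge, bonded to N5, which carries the formal positive charge. What else sits on N5? Two methyl groups, and C7, a methylene carbon bonded to C4. C4 bears two methyl groups and H4. And the products? C1, now holding the former H4, is one of the three methyl groups of the amine `C[N:5](C)[CH3:1]`, and N5 is neutral there. C4-C7 rises to a double bond. That gives the alkene `[CH2:7]=[C:4](C)C`, with C7 as its methylene end. The barriers told here are electronic energies, all at B3LYP-D3(BJ)/def2-SVP; barriers are heights above the reactant at its lowest located minimum; the geometries are those optimised in the gas phase, and a solvent model enters by single-point energies on them. For this step a barrier of 11.0 kcal/mol in a conductor-like polarizable continuum model of acetonitrile stands beside one of 12.4 kcal/mol in the SMD (solvation model based on density) continuum model of acetonitrile; the shift with the change of model is +1.4 kcal/mol. With 35 steps of this class counted, a median shift of +1.5 kcal/mol is found, and a span of +1.0 kcal/mol to +1.7 kcal/mol for eight of ten; this step belongs to those counted and lies within that span. Should a further step of the class come up, the barrier in the conductor-like model of acetonitrile plus 1.5 kcal/mol serves as the estimate of the one in the SMD model of acetonitrile, plus or minus 0.5 kcal/mol (so far does the span reach from its median); the margin speaks of the shift alone and leaves open whether either model is right. For the step at hand, 11.0 kcal/mol plus 1.5 kcal/mol gives 12.5 kcal/mol; computed in the SMD model of acetonitrile, the barrier is 12.4 kcal/mol; the gap, 0.1 kcal/mol, lies inside the margin; without the 1.5 kcal/mol of the rule the gap is 1.4 kcal/mol.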